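`COC(=O)c1ccc([C:6]#[N+:7][CH-:3][C:2](OC)=[CH2:9])cc1`

You asked me this: when the group on the phenyl ring at C6 changes across these nine members, how high is the barrier to closing the ring, and what else changes from member to member along with it?

Let us start with one member as drawn, `COC(=O)c1ccc([C:6]#[N+:7][CH-:3][C:2](OC)=[CH2:9])cc1>>COC(=O)c1ccc([C:6]2=[N:7][CH:3]=[C:2](OC)[CH2:9]2)cc1`. Read the reacting atoms along the chain. C6 carries the substituted phenyl ring and is triple-bonded to N7, which is drawn with a plus sign. N7 is bonded to C3, a carbon with one hydrogen, drawn with a minus sign. C3 is bonded to C2, which carries a methoxy group and is double-bonded to C9, the methylene end of the chain. So the two ends of the chain, C6 and C9, are the atoms that meet.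

As drawn, one bond forms, C6-C9, and none breaks. The rest is a shift of bonds along the chain: C2-C9 drops to a single bond, C3-C2 rises to a double bond, and C6-N7 goes from triple as drawn to double. The product is a five-membered ring with one nitrogen in it, here `COC(=O)c1ccc(C2=NC=C(OC)C2)cc1`. All nine members share this change.

What differs sits on the phenyl ring, outside the chain. Compare `[CH2:9]=[C:2]([CH-:3][N+:7]#[C:6]c1ccc(C)cc1)OC` with `[CH2:9]=[C:2]([CH-:3][N+:7]#[C:6]c1cccc([N+](=O)[O-])c1)OC`: the atoms from C6 to C9 are drawn alike, and the ring carries a different group at a different place. That place gives us two sets. In the 4-(methoxycarbonyl)phenyl, 4-cyanophenyl, 4-acetylphenyl, 4-methylphenyl and 4-bromophenyl members, the group stands on the ring carbon opposite the one bonded to C6, three ring bonds away from it. In the 3-(trifluoromethyl)phenyl, 3-cyanophenyl and 3-nitrophenyl members, the group stands two ring bonds away from that carbon. The 3,5-difluorophenyl member belongs with this second set, with a fluorine on each of the two carbons at that distance.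

Now to your first question: how high is the climb to the transition state? Here the level is ωB97M-V/def2-TZVP//B3LYP-D3(BJ)/def2-SVP in the gas phase, energies are told in electronic energy and a barrier is measured from the minimum at the reactant end of the path, save where something else is named. The calculation places the nine members in rising order of the barrier in electronic energy above the minimum at the reactant end of the path at ωB97M-V/def2-TZVP//B3LYP-D3(BJ)/def2-SVP in the gas phase: the 4-acetylphenyl member, 10.8 kcal/mol, and the 4-cyanophenyl member, 10.8 kcal/mol, and the 3-(trifluoromethyl)phenyl member, 10.9 kcal/mol, and the 4-(methoxycarbonyl)phenyl member, 10.9 kcal/mol, and the 3,5-difluorophenyl member, 11.0 kcal/mol, and the 3-nitrophenyl member, 11.0 kcal/mol, and the 3-cyanophenyl member, 11.1 kcal/mol, and the 4-bromophenyl member, 11.2 kcal/mol, and the 4-methylphenyl member, 11.2 kcal/mol, about the same. The series covers a range of 0.4 kcal/mol between the lowest and the highest value of the barrier in electronic energy above the minimum at the reactant end of the path at ωB97M-V/def2-TZVP//B3LYP-D3(BJ)/def2-SVP in the gas phase in the series. Beside it stands a range of 0.5 kcal/mol between the lowest and the highest value of the barrier in electronic energy above the minimum at the reactant end of the path at B3LYP-D3(BJ)/def2-SVP in the gas phase in the series.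

Now let us take the other quantities one at a time, starting with the energy between the two ends of the path. From the first set, begin with a reaction energy for the 4-methylphenyl member of -44.7 kcal/mol in electronic energy between the minima at the two ends of the path at ωB97M-V/def2-TZVP//B3LYP-D3(BJ)/def2-SVP in the gas phase. Next comes a reaction energy for the 4-bromophenyl member of -45.4 kcal/mol in electronic energy between the minima at the two ends of the path at ωB97M-V/def2-TZVP//B3LYP-D3(BJ)/def2-SVP in the gas phase. The same set also holds a reaction energy for the 4-acetylphenyl member of -46.6 kcal/mol in electronic energy between the minima at the two ends of the path at ωB97M-V/def2-TZVP//B3LYP-D3(BJ)/def2-SVP in the gas phase. With the cyano group in that place, the calculation has a reaction energy for the 4-cyanophenyl member of -46.8 kcal/mol in electronic energy between the minima at the two ends of the path at ωB97M-V/def2-TZVP//B3LYP-D3(BJ)/def2-SVP in the gas phase. From the second set, take a reaction energy for the 3-(trifluoromethyl)phenyl member of -46.4 kcal/mol in electronic energy between the minima at the two ends of the path at ωB97M-V/def2-TZVP//B3LYP-D3(BJ)/def2-SVP in the gas phase. Beside that stands a reaction energy for the 3-nitrophenyl member of -47.0 kcal/mol in electronic energy between the minima at the two ends of the path at ωB97M-V/def2-TZVP//B3LYP-D3(BJ)/def2-SVP in the gas phase.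

The next quantity is the new bond itself, and that calls for a word on terms. By bond order is meant the Wiberg bond order in the IAO basis, by charge the IAO charge, at B3LYP-D3(BJ)/def2-SVP. What is the distance between the two atoms that meet? The optimised structures of the first set have C6-C9 measuring 2.43 Å at the transition state of the 4-methylphenyl member, C6-C9 measuring 2.44 Å at the transition state of the 4-acetylphenyl member and C6-C9 measuring 2.45 Å at the transition state of the 4-cyanophenyl member. In the second set we find C6-C9 measuring 2.44 Å at the transition state of the 3-(trifluoromethyl)phenyl member and C6-C9 measuring 2.45 Å at the transition state of the 3-nitrophenyl member.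

How far has that bond come by its bond order? C6-C9 has covered 25% of the way to its product bond order at the transition state of the 4-methylphenyl member, and C6-C9 has covered 24% of the way to its product bond order at the transition state of the 4-cyanophenyl member. From the second set, C6-C9 has covered 24% of the way to its product bond order at the transition state of the 3-nitrophenyl member.

What do the two atoms carry at that point? For the carbon that bears the ring, the calculation shows C6 with a charge of 0.03 e at the transition state of the 4-methylphenyl member, C6 with a charge of 0.04 e at the transition state of the 4-acetylphenyl member and C6 with a charge of 0.03 e at the transition state of the 3-nitrophenyl member. For the methylene end, there is C9 with a charge of -0.42 e at the transition state of the 4-methylphenyl member, and then C9 with a charge of -0.41 e at the transition state of the 3-nitrophenyl member.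

And where on the path does the saddle point lie? The transition state is early in all nine members.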